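In `COC(=O)Oc1ccc([C:8]#[N+:2][S-:4])cc1.Cl[C:7]#[CH:6]>>COC(=O)Oc1ccc(-[c:8]2[n:2][s:4][cH:6][c:7]2Cl)cc1` two bonds have to be made: C8-C7 joins the carbon end of the three-atom unit to the chlorine-bearing carbon of the alkyne, and S4-C6 joins the sulfur end of that unit to the alkyne's hydrogen-bearing carbon; no bond has to be broken outright. The reactant that holds the three-atom unit has C8, N2 and S4 in an unbranched chain. C8 is triply bonded to N2, which carries a formal positive charge, and N2 is singly bonded to S4, which carries a formal negative charge. C8 stands directly on a benzene ring, and the ring position opposite C8 bears the oxygen of a methyl carbonate group. The other reactant is chloroacetylene, a terminal alkyne in which C7 bears the chlorine and C6 the hydrogen. The two new bonds close a five-membered ring of C8, N2, S4, C6 and C7. C8-N2 and C7-C6, each triple in its reactant, are ring bonds in the product, and the formal charges on N2 and S4 are gone. In the new ring, C8 bears the aryl group, C7 the chlorine and C6 the hydrogen.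

For this reaction's class there is a card (the numbers of one class's reactions, counted together), made from 37 reactions that we computed ourselves; as drawn, each is a 1,3-dipolar cycloaddition of a nitrile sulfide to an alkyne; these reactions all pair a nitrile sulfide with a terminal alkyne; the card takes, of each reaction, the path that bonds the substituted carbon of the alkyne to the carbon end of the dipole. Measured from the separated molecules, every barrier here is an electronic energy at ωB97M-V/def2-TZVP//B3LYP-D3(BJ)/def2-SVP in the gas phase. The barriers on the card centre on a median of 11.8 kcal/mol and, for eight of ten, stay between 10.7 kcal/mol and 12.5 kcal/mol. As an estimate for a member left out, the median of the others has a mean absolute error of 0.6 kcal/mol; for 100% of the members it lies within two kcal/mol. For this reaction the estimate, the median of the other members, is 11.8 kcal/mol. This reaction's barrier from the calculation itself is 12.3 kcal/mol. Held against the range that eight in ten of the card's barriers fill, this barrier lies inside it. At 0.5 kcal/mol too low, the estimate's miss is about as large as the card's mean error of 0.6 kcal/mol. At the saddle point, for C8-C7 eight of ten of the card's reactions have 2.38 Å to 2.40 Å, the card estimates 2.38 Å, and the calculation gives 2.38 Å; for S4-C6 eight of ten of the card's reactions have 2.66 Å to 2.68 Å, the card estimates 2.67 Å, and the calculation gives 2.66 Å.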